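In the cation `[CH2:9]=[CH:4][C:7](=[OH+])/[CH:2]=[CH:3]/[c:5]1ccccc1`, the carbon C7 carries the oxygen, which bears a hydrogen and the formal positive charge, and two unsaturated arms. One arm is a vinyl group, made of C4 and its methylene end C9. The other is a carbon-carbon double bond between C2 and C3, and C3 holds a phenyl group through its ipso carbon C5. The two outer carbons of the arms are C9 and C3, and these are the atoms that meet. The whole change is `[OH+]=[C:7]([CH:4]=[CH2:9])/[CH:2]=[CH:3]/[c:5]1ccccc1>>O[C:7]1=[CH:2][C@@H:3]([c:5]2ccccc2)[CH2:9][CH+:4]1`. The new bond C9-C3 closes a five-membered ring of C7, C2, C3, C9 and C4, with the phenyl group on C3. C9-C4 drops to a single bond, and so do C2-C3 and the bond from C7 to oxygen, while C2-C7 rises to a double bond. The product `O[C:7]1=[CH:2][C@@H:3]([c:5]2ccccc2)[CH2:9][CH+:4]1` has a hydroxyl group on C7 and the positive charge drawn on C4.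

The saddle point of this ring closure and the minima on both sides were optimised at B3LYP-D3(BJ)/def2-SVP. Every other level here is a single point on those geometries. Two questions stand open. How high is the barrier to forming C9-C3, and what is the energy of the step from one side to the other? And what does each further level give on the same structures?

Energies are given in electronic energy at B3LYP-D3(BJ)/def2-SVP in the gas phase, unless something else is named, and a barrier is counted from the reactant at its lowest located minimum. For the ring closure, the calculation arrives at a 27.7 kcal/mol barrier in electronic energy above the reactant at its lowest located minimum at B3LYP-D3(BJ)/def2-SVP in the gas phase. The step itself carries a 17.1 kcal/mol reaction energy in electronic energy between the separate, relaxed molecules of the two sides at B3LYP-D3(BJ)/def2-SVP in the gas phase.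

The next level keeps the basis set of the optimisation. Here the saddle point stands at a 29.4 kcal/mol barrier in electronic energy above the reactant at its lowest located minimum at B3LYP/def2-SVP//B3LYP-D3(BJ)/def2-SVP in the gas phase. The two sides of the step are separated by a 19.7 kcal/mol reaction energy in electronic energy between the separate, relaxed molecules of the two sides at B3LYP/def2-SVP//B3LYP-D3(BJ)/def2-SVP in the gas phase. As for the shift, in electronic energy in the gas phase, the change from B3LYP-D3(BJ)/def2-SVP to B3LYP/def2-SVP//B3LYP-D3(BJ)/def2-SVP raises the barrier, counted from the reactant at its lowest located minimum, by 1.7 kcal/mol.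

What does a change of basis set give? The computed barrier is now a 28.5 kcal/mol barrier in electronic energy above the reactant at its lowest located minimum at B3LYP/6-31G(d)//B3LYP-D3(BJ)/def2-SVP in the gas phase. The step comes with a 19.1 kcal/mol reaction energy in electronic energy between the separate, relaxed molecules of the two sides at B3LYP/6-31G(d)//B3LYP-D3(BJ)/def2-SVP in the gas phase. For this single point, in electronic energy in the gas phase, the change from B3LYP-D3(BJ)/def2-SVP to B3LYP/6-31G(d)//B3LYP-D3(BJ)/def2-SVP moves the barrier, counted from the reactant at its lowest located minimum, by 0.8 kcal/mol, which counts as about the same.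

The remaining level has a functional and a basis set of its own. On the same structures, the calculation yields a 23.8 kcal/mol barrier in electronic energy above the reactant at its lowest located minimum at ωB97X-D/def2-TZVP//B3LYP-D3(BJ)/def2-SVP in the gas phase. The step then has an 11.2 kcal/mol reaction energy in electronic energy between the separate, relaxed molecules of the two sides at ωB97X-D/def2-TZVP//B3LYP-D3(BJ)/def2-SVP in the gas phase. For this last single point, in electronic energy in the gas phase, the change from B3LYP-D3(BJ)/def2-SVP to ωB97X-D/def2-TZVP//B3LYP-D3(BJ)/def2-SVP lowers the barrier, counted from the reactant at its lowest located minimum, by 3.9 kcal/mol.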